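`O=c1o[cH:7][cH:8][c:1](C(F)(F)F)[cH:6]1.CS[C:2]#[CH:9]>>CS[C:2]1=[CH:9][C@H:7]2OC(=O)[C@@H:6]1[C:1](C(F)(F)F)=[CH:8]2`

`O=c1o[cH:7][cH:8][c:1](C(F)(F)F)[cH:6]1.[CH:2]#[CH:9]>>O=C1O[C@@H:7]2[CH:8]=[C:1](C(F)(F)F)[C@H:6]1[CH:2]=[CH:9]2`

The two reactions drawn here belong to one class: read from left to right, each is a Diels-Alder reaction of a 2-pyrone with an alkyne.

Between the methylthio member and the hydrogen member one thing is changed: the group on C2 of the alkyne. In the methylthio member this group is a methylthio group, bonded to C2 through its sulfur; in the hydrogen member it is a hydrogen atom. C9, the other alkyne carbon, carries a hydrogen atom in both members. The other molecule, common to both reactions, is a pyrone: a six-membered ring with one ring oxygen and a carbonyl carbon next to it. From the ring oxygen the ring runs through C7, C8, C1, C6 and the carbonyl carbon, and a trifluoromethyl group stands on C1. C6 and C7 are the ends of the diene. In both reactions two bonds form, C6-C2 and C7-C9, and no bond breaks. C6-C1 drops to a single bond, C8-C7 drops to a single bond, and C1-C8 rises to a double bond. C2-C9, a triple bond in the alkyne, becomes a double bond. The changed group thus stands on an atom that gains a bond, and that bond joins C2 to C6, the neighbour of the carbon bearing the trifluoromethyl group. Each product is a bicyclic lactone with C6 and C7 as bridgeheads. Three bridges link them: the carbonyl carbon with the ring oxygen, the pair C1 and C8, and the pair C2 and C9.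

All barriers here are electronic energies in the gas phase; both members' barriers are counted from the separated molecules; at 1.0 kcal/mol or less a gap counts as too close to call; both levels are asked on one set of geometries, optimised at B3LYP-D3(BJ)/def2-SVP.

The barriers at B3LYP-D3(BJ)/def2-SVP are 15.4 kcal/mol for the methylthio member and 17.7 kcal/mol for the hydrogen member; between the two lies a gap of 2.3 kcal/mol, the methylthio member being the lower.

At B3LYP-D3(BJ)/def2-TZVP one finds a barrier of 18.3 kcal/mol for the methylthio member and of 20.7 kcal/mol for the hydrogen member, a gap of 2.4 kcal/mol with the methylthio member as the lower.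

Between B3LYP-D3(BJ)/def2-SVP and B3LYP-D3(BJ)/def2-TZVP the two barriers move by +2.9 kcal/mol (the methylthio member) and +3.0 kcal/mol (the hydrogen member); with its sign, as the hydrogen member's barrier less the methylthio member's, the gap reads +2.3 kcal/mol and then +2.4 kcal/mol: a move of 0.1 kcal/mol.

Across 533 counted pairs of 315 reactions in this class, a gap moves by 0.5 kcal/mol in the median where a barrier moves by 3.7 kcal/mol (sizes alone), and by 1.0 kcal/mol or less in eight pairs of ten; counted over the 344 pairs whose gap is called at B3LYP-D3(BJ)/def2-SVP: the same order at B3LYP-D3(BJ)/def2-TZVP in 296, the other order in none, too close to call in 48; the count holds this pair too.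

When a further pair of the class is taken up, the gap at B3LYP-D3(BJ)/def2-TZVP is estimated as the gap at B3LYP-D3(BJ)/def2-SVP, plus or minus 1.0 kcal/mol in eight cases of ten; a single barrier is another matter: its median move, 3.7 kcal/mol, is at least twice the gap's, 0.5 kcal/mol; what is counted is how the change of level carries through a pair, not the error of either level.

For this pair the gap's move is 0.1 kcal/mol: within the 1.0 kcal/mol of eight in ten; and the order stands: the lower barrier is the methylthio member's at B3LYP-D3(BJ)/def2-SVP and at B3LYP-D3(BJ)/def2-TZVP.

How often such an estimate holds was counted on some computed cases of the class; for further cases it may hold less often.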